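`[CH2:2]=[N+:5]=[N-:3].CCO[C:1](C)=[CH2:9]`

Two bonds have to be made: C2-C1 forms and N3-C9 forms. No bond of either partner is broken outright. The three-atom partner is `[CH2:2]=[N+:5]=[N-:3]`, with a methylene end C2, a central N5 and a terminal N3. The other partner is `CCO[C:1](C)=[CH2:9]`, whose C1 carries the ethoxy group and a methyl group, while C9 is a plain methylene end. In the drawings C1-C9 drops to a single bond and C2-N5 drops to a single bond. The product `CCO[C@:1]1(C)[CH2:2][N:5]=[N:3][CH2:9]1` is a ring of five atoms as drawn.

What has to be known before a height can be quoted for this saddle point? How high does it stand, and above what? A convention comes first: the level is ωB97M-V/def2-TZVP//B3LYP-D3(BJ)/def2-SVP in the gas phase and the energies are given in electronic energy, unless something else is named; a barrier is counted from the separated molecules.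

With that fixed, the calculation gives a barrier of 24.2 kcal/mol in electronic energy above the separated molecules at ωB97M-V/def2-TZVP//B3LYP-D3(BJ)/def2-SVP in the gas phase.

Is that the only place to start counting? The two molecules meet as a complex on the way to the saddle point, and from that minimum the climb comes out as a barrier of 28.4 kcal/mol in electronic energy above the complex of the two partners at ωB97M-V/def2-TZVP//B3LYP-D3(BJ)/def2-SVP in the gas phase.

How far apart do the two zeros lie at the level that produced the geometries? There, counted from the complex of the two partners the barrier in electronic energy at B3LYP-D3(BJ)/def2-SVP in the gas phase is 6.0 kcal/mol higher than counted from the separated molecules. The depth of the complex is no sharp number here: in a double-zeta basis close partners borrow each other's basis functions, and that lowers both the complex and the transition state by a few kcal/mol against the separated molecules.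

What do other levels make of the same frozen structures? Side by side, with the saddle point and the minima on both sides kept as optimised at B3LYP-D3(BJ)/def2-SVP, the barrier in electronic energy above the separated molecules in the gas phase comes to 20.3 kcal/mol at B3LYP-D3(BJ)/def2-SVP, 22.8 kcal/mol at B3LYP-D3(BJ)/def2-TZVP, 22.9 kcal/mol at M06-2X/6-311+G(d,p), 19.8 kcal/mol at PBE0-D3(BJ)/def2-SVP and 24.2 kcal/mol at ωB97M-V/def2-TZVP.

Each can be set against the geometry's own level. For the change of basis alone, set against B3LYP-D3(BJ)/def2-SVP, B3LYP-D3(BJ)/def2-TZVP//B3LYP-D3(BJ)/def2-SVP raises the barrier, counted from the separated molecules, by 2.4 kcal/mol, both in electronic energy in the gas phase. For a change of functional and basis, set against B3LYP-D3(BJ)/def2-SVP, M06-2X/6-311+G(d,p)//B3LYP-D3(BJ)/def2-SVP raises the barrier, counted from the separated molecules, by 2.6 kcal/mol, both in electronic energy in the gas phase. For a change of functional alone, set against B3LYP-D3(BJ)/def2-SVP, PBE0-D3(BJ)/def2-SVP//B3LYP-D3(BJ)/def2-SVP moves the barrier, counted from the separated molecules, by 0.5 kcal/mol, which counts as about the same, both in electronic energy in the gas phase.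

What remains to ask is the medium. What does a continuum around the molecules do to the count? For the first model of acetonitrile, going from the gas phase to a conductor-like polarizable continuum model of acetonitrile at B3LYP-D3(BJ)/def2-SVP, in electronic energy, moves the barrier, counted from the separated molecules, by 0.8 kcal/mol, which counts as about the same. For the second, going from the gas phase to the SMD (solvation model based on density) continuum model of acetonitrile at B3LYP-D3(BJ)/def2-SVP, in electronic energy, moves the barrier, counted from the separated molecules, by 0.3 kcal/mol, which counts as about the same. Toluene was treated with the same two models: going from the gas phase to a conductor-like polarizable continuum model of toluene at B3LYP-D3(BJ)/def2-SVP, in electronic energy, moves the barrier, counted from the separated molecules, by 0.5 kcal/mol, which counts as about the same. Finally, going from the gas phase to the SMD (solvation model based on density) continuum model of toluene at B3LYP-D3(BJ)/def2-SVP, in electronic energy, moves the barrier, counted from the separated molecules, by 0.4 kcal/mol, which counts as about the same.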